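`CO[C@@:4]12[CH:3]=[CH:11][C@@H:2]([O:6][C:7]1=O)[CH:10]=[C:9]2C>>CO[c:4]1[cH:3][cH:11][cH:2][cH:10][c:9]1C.O=[C:7]=[O:6]`

`CO[C@:4]12[CH:3]=[CH:11][C@H:2]([O:6][C:7]1=O)[CH:10]=[C:9]2C(F)(F)F>>CO[c:4]1[cH:3][cH:11][cH:2][cH:10][c:9]1C(F)(F)F.O=[C:7]=[O:6]`

Each of the two reactions drawn here, read from left to right, is a retro-Diels-Alder loss of carbon dioxide from the bicyclic adduct of a 2-pyrone and an alkyne.

The cage stays the same in both reactions. The methyl member and the trifluoromethyl member each start from a bicyclic skeleton with two bridgeheads: C4, which carries a methoxy group, and C2, which carries a hydrogen. Three bridges of two atoms each join these bridgeheads. One bridge is the double bond C3-C11, another is the double bond C9-C10, and the third is the ester link made of the carbonyl carbon C7 and the ring oxygen O6.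

Two bonds break in each reaction, C4-C7 and C2-O6, and the drawing shows no new bond forming. The ester bridge leaves as carbon dioxide, and O6-C7 rises to a double bond. The carbons left behind make up a benzene ring, with C3-C11 and C9-C10 now among its ring bonds.

The one group that differs sits on C9: a methyl group in the methyl member, a trifluoromethyl group in the trifluoromethyl member. C9 is bonded directly to C4, so this group stands next to an atom of the breaking C4-C7 bond. It stays on C9 throughout. Each product ring therefore carries the methoxy group and the varied group on neighbouring carbons, and carbon dioxide is the second product of both reactions.

Each structure is the one optimised in the gas phase, with the solvent model added by a single-point calculation; which barrier is the lower is said only for gaps over 1.0 kcal/mol; every barrier below is an electronic energy at B3LYP-D3(BJ)/def2-SVP; for either member a barrier is the height above the reactant at its lowest located minimum.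

The methyl member's barrier stands at 11.8 kcal/mol and the trifluoromethyl member's at 12.8 kcal/mol in the gas phase; with 1.0 kcal/mol between the two, the barriers are too close to call.

The methyl member comes to a barrier of 11.2 kcal/mol in a conductor-like polarizable continuum model of toluene, the trifluoromethyl member to one of 12.5 kcal/mol; the gap is 1.3 kcal/mol, and the lower barrier is the methyl member's.

The barriers move by -0.6 kcal/mol for the methyl member and by -0.3 kcal/mol for the trifluoromethyl member between the gas phase and the conductor-like model of toluene; the gap between the two, counted as the trifluoromethyl member's barrier less the methyl member's, changes from +1.0 kcal/mol to +1.3 kcal/mol, by 0.3 kcal/mol.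

With 329 pairs of 247 reactions of this class counted, by size, the median move is 0.5 kcal/mol for a barrier and 0.2 kcal/mol for a gap, and eight gaps of ten move by 0.4 kcal/mol or less; of the 129 pairs with a called gap in the gas phase the order is the same in the conductor-like model of toluene for 115, the other way round for none and too close to call for 14; this pair is among those counted.

With a further pair of the class in view, the gap in the gas phase stands for the gap in the conductor-like model of toluene, give or take 0.4 kcal/mol in eight cases of ten; the barriers themselves move at least twice as far: 0.5 kcal/mol in the median against 0.2 kcal/mol; these numbers leave aside how near the continuum model comes to the truth.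

This pair's own move of the gap, 0.3 kcal/mol, lies within the 0.4 kcal/mol that covers eight cases of ten; and an order that cannot be called in the gas phase is called in the conductor-like model of toluene: the lower barrier is the methyl member's.

How often such an estimate holds was counted on some computed cases of the class; for further cases it may hold less often.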